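`C[Si](C)(C)[C@H:1]1[CH:3]=[C:7](C(F)(F)F)[O:2]1>>C[Si](C)(C)/[CH:1]=[CH:3]/[C:7](C(F)(F)F)=[O:2]`

`Fc1cccc([C@@H:1]2[CH:3]=[C:7](C(F)(F)F)[O:2]2)c1>>Fc1cccc(/[CH:1]=[CH:3]/[C:7](C(F)(F)F)=[O:2])c1`

Taken from left to right as drawn, the one reaction is a four-electron ring opening of a 2H-oxete and so is the other.

Both members start from the same kind of ring, a four-membered ring of three carbons and one oxygen that carries a trifluoromethyl group. Reading the labels, the ring atoms are C1, C3, C7 and O2, in that order, with O2 closing back onto C1. C3 and C7 share the ring's double bond, and the trifluoromethyl group stands on C7.

The right-hand side of each reaction is an open chain, with C1, C3, C7 and O2 in a row. C7 is now a carbonyl carbon, still carrying its trifluoromethyl group, and the double bond between C1 and C3 is drawn trans.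

To get from the left-hand drawing to the right-hand one, the O2-C1 bond breaks, and the ring is gone. C3-C1 rises to a double bond, C7-C3 drops to a single bond, and O2-C7 rises to a double bond.

The one group that is changed is the group on C1. In the trimethylsilyl member, C1 carries a trimethylsilyl group, bonded through silicon. In the 3-fluorophenyl member, C1 carries a benzene ring with a fluorine meta to C1. On both sides of both reactions this group sits directly on C1, an atom whose bonds change: on the left C1 is the ring carbon bonded to O2, and on the right it is the end of the chain, double-bonded to C3.

The four reaction energies are electronic energies, computed for the gas phase; a difference of 1.0 kcal/mol or less is too close to call; above that, the lower reaction energy is the more negative or less positive one; both reaction energies are defined alike: the difference between the reactant and the product, each at its lowest located minimum, with the left-hand side subtracted; at neither level is a structure relaxed again: reactants and products stand as optimised at B3LYP-D3(BJ)/def2-SVP.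

At M06-2X/def2-TZVP the reaction energy of the trimethylsilyl member is -24.7 kcal/mol and that of the 3-fluorophenyl member -27.8 kcal/mol; the 3-fluorophenyl member's reaction energy is the lower of the two, by 3.1 kcal/mol.

At ωB97M-V/def2-TZVP, -25.1 kcal/mol is computed as the reaction energy of the trimethylsilyl member, -27.3 kcal/mol as that of the 3-fluorophenyl member: a difference of 2.2 kcal/mol, and the 3-fluorophenyl member lies lower.

Run the 3-fluorophenyl member's reaction forwards and the trimethylsilyl member's backwards, on paper: the energy of that exchange is the 3-fluorophenyl member's reaction energy less the trimethylsilyl member's.

The trimethylsilyl member's reaction energy shifts by -0.4 kcal/mol between M06-2X/def2-TZVP and ωB97M-V/def2-TZVP; the 3-fluorophenyl member's shifts by +0.5 kcal/mol; the difference reads -3.1 kcal/mol at M06-2X/def2-TZVP and -2.2 kcal/mol at ωB97M-V/def2-TZVP and so changes by 0.9 kcal/mol.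

Within the class (368 counted pairs from 264 reactions), a pair's difference changes by a median of 0.4 kcal/mol, against 0.3 kcal/mol for a reaction energy alone, both as sizes; in eight pairs out of ten the change is 0.8 kcal/mol or less; a lower member can be named at M06-2X/def2-TZVP in 296 pairs: at ωB97M-V/def2-TZVP the same member is lower in 280, the other in none, and the call is too close in 16; this pair is part of that count.

For one more pair from the class, the difference at M06-2X/def2-TZVP serves as the estimate at ωB97M-V/def2-TZVP, to within 0.8 kcal/mol eight times out of ten; in 280 of the 296 ranked pairs the lower member stays the same; here the difference is no steadier than a single reaction energy, whose median shift is 0.3 kcal/mol against 0.4 kcal/mol; the accuracy of either level is not what these counts test.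

Held against that rule, this pair's difference changes by 0.9 kcal/mol, outside the rule's 0.8 kcal/mol; at M06-2X/def2-TZVP as at ωB97M-V/def2-TZVP, the lower reaction energy belongs to the 3-fluorophenyl member.

How often such an estimate holds was counted on some computed cases of the class; for further cases it may hold less often.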